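Which bonds have to be made and broken in `C=C/[C:5](C)=[N:8]\[CH:7](N)[OH:4]>>C=C[C:5](C)(/[N:8]=[CH:7]/N)[OH:4]`? C5-O4 has to form, and C7-O4 has to break. Its class: steps of two public data sets, computed anew, in which bonds between the same elements form, break and change their order in the same pattern.

What is the reactant? It is one open chain, an imine with no ring and no formal charge, built around the nitrogen N8, which stands between two carbons. C5 is joined to N8 by a double bond, and C7 is joined to N8 by a single bond. C5 also bears a methyl group and a vinyl group. C7 is a saturated carbon and bears one hydrogen, an amino group and a hydroxyl group, whose oxygen is O4.

What happens to the two carbon-nitrogen bonds? Both stay in place, and only their orders change. C5-N8 drops to a single bond. C7-N8 rises to a double bond.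

Which group changes its carbon? It is the hydroxyl group. Its oxygen O4 is bonded to C7 in the reactant and to C5 in the product, and it carries its hydrogen in both structures. The methyl, vinyl and amino groups stay on the carbons that bear them in the reactant.

Which atoms take part at the saddle point? The reacting atoms C5, N8, C7 and O4 form a ring of four atoms there.

What is new in the product? It has the C5-O4 bond and the C7-N8 double bond. C5 is now a saturated carbon bearing the hydroxyl group, N8, a methyl group and a vinyl group, while C7 bears its hydrogen and the amino group beside the double bond to N8.

Both barriers are electronic energies in the gas phase, counted from the minimum at the reactant end of the path, on geometries from B3LYP-D3(BJ)/def2-SVP. The barrier of this step: 47.8 kcal/mol at B3LYP/def2-SVP; 46.5 kcal/mol at B3LYP-D3(BJ)/def2-SVP; the move, -1.3 kcal/mol. Its class, 72 steps computed alike, has a median of -0.7 kcal/mol for that change, with eight of ten from -1.3 kcal/mol to -0.2 kcal/mol: this step lies at the lower edge of that span. In eight of ten or more of these steps the class's median, added to the barrier at B3LYP/def2-SVP, gave the barrier at B3LYP-D3(BJ)/def2-SVP to within 0.6 kcal/mol: on a next step of the class computed alike allow for that much. For this step too the sum came within the allowance: 47.1 kcal/mol, 0.6 kcal/mol from its barrier at B3LYP-D3(BJ)/def2-SVP; without the median added the miss is 1.3 kcal/mol; this step is one of the 72 steps counted.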